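Look at the alkyne in front of you, `CC(C)(OC(F)(F)F)[C:7]#[CH:1]`: C1 is its end carbon and carries one hydrogen, and C7 is bonded to a carbon that bears two methyl groups and a trifluoromethoxy group. And the partner? It is boron trichloride, `Cl[B:5](Cl)[Cl:8]`, with three chlorines on B5, one of them labelled Cl8. Here is the whole step as drawn: `CC(C)(OC(F)(F)F)[C:7]#[CH:1].Cl[B:5](Cl)[Cl:8]>>CC(C)(OC(F)(F)F)/[C:7](=[CH:1]/[B:5](Cl)Cl)[Cl:8]`. The step drawn here, read from left to right, is a haloboration of an alkyne, boron and the halogen adding to one side over four centres. Now read the right-hand side with me, `CC(C)(OC(F)(F)F)/[C:7](=[CH:1]/[B:5](Cl)Cl)[Cl:8]`. How many molecules do you count on each side? You have two on the left and one on the right. What is new in the product? C1-B5 forms and C7-Cl8 forms, which gives you two new bonds. What is gone? B5-Cl8 breaks, so Cl8 passes from boron to carbon. C1-C7 is a triple bond on the left and a double bond on the right. What sits on the two alkene carbons? On C1 you find the hydrogen and B5, which bears two chlorines; on C7 you find Cl8 and the carbon with the two methyl groups and the trifluoromethoxy group. The comparison is of electronic energies in the gas phase; a reaction energy is the difference between the separate, relaxed molecules of the two sides; both levels are run on one set of geometries, from B3LYP-D3(BJ)/def2-SVP. From B3LYP-D3(BJ)/def2-SVP to ωB97M-V/def2-TZVP this step's reaction energy goes from -24.4 kcal/mol to -19.9 kcal/mol, a shift of +4.5 kcal/mol. Over 62 counted steps of this class, the shift has its median at +3.8 kcal/mol; +2.6 kcal/mol to +4.3 kcal/mol holds eight of ten; this step is among those counted and lies over that span. For a further step of this class, the class's rule gives its reaction energy at ωB97M-V/def2-TZVP as the one at B3LYP-D3(BJ)/def2-SVP plus 3.8 kcal/mol; the margin is 1.2 kcal/mol (how far the span above reaches from its median); that margin is on the change of level alone. This step by the rule: -24.4 kcal/mol plus 3.8 kcal/mol comes to -20.6 kcal/mol, against -19.9 kcal/mol at ωB97M-V/def2-TZVP; 0.7 kcal/mol apart, inside the margin; a step beyond the span's end nearer the median can still lie inside the margin, which is the span's longer side.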